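Take `[H]/N=[C:6](N)/[C:7](C)=[CH:1]\[O:2]O>>C[C:7]#[CH:1].[H]/N=[C:6](\N)[O:2]O` and ask what has to be made and broken: C6-O2 has to be made, C6-C7 and C1-O2 have to be broken. The bonds that change in this step: a carbon-oxygen bond forms, a carbon-carbon bond breaks, a carbon-oxygen bond breaks and a carbon-carbon double bond becomes a triple bond; the members of its class, steps that start from one molecule, drawn from a public data set and recomputed here, share this pattern. In the steps of one class the same bonds change and the same ones share an atom; the members have at most 10 non-hydrogen atoms.

Now look at the reactant, `[H]/N=[C:6](N)/[C:7](C)=[CH:1]\[O:2]O`. What do you find at C1? You find one hydrogen, the double bond to C7, and O2, which carries a second oxygen with its hydrogen, so C1 bears a hydroperoxy group. And at C7? There you have a methyl group, that same double bond, and the single bond to C6. C6 is the carbon of an amidine group: it bears an imine nitrogen with its hydrogen, drawn double, and an amino group, drawn single. Notice that C6 and O2 stand at the two ends of the chain C6, C7, C1, O2, three bonds apart as drawn. What do the reacting atoms form at the saddle point? They form a ring of four atoms, C6, C7, C1 and O2. And what comes out? You get two molecules. C7-C1 rises to a triple bond in propyne, `[CH:1]#[C:7]C`, where C7 bears the methyl group and C1 its hydrogen. The new bond C6-O2 gives `[H]/N=[C:6](\N)[O:2]O`, where C6 bears the hydroperoxy group along with the imine nitrogen and the amino group.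

Counted from the minimum at the reactant end of the path: electronic energies, gas phase, geometries from B3LYP-D3(BJ)/def2-SVP throughout. The barrier of this step: 96.7 kcal/mol at B3LYP/def2-SVP; 97.0 kcal/mol at B3LYP-D3(BJ)/def2-SVP; the move, +0.3 kcal/mol. Its class, 87 steps computed alike, has a median of +0.1 kcal/mol for that change, with eight of ten from -0.6 kcal/mol to +0.7 kcal/mol: this step lies inside that span. In the median the class hardly moves, by +0.1 kcal/mol: what matters is the allowance; the barrier at B3LYP-D3(BJ)/def2-SVP of a next step computed alike is estimated by its barrier at B3LYP/def2-SVP with the class's median added, give or take 0.7 kcal/mol: it held in eight of ten or more of these steps. This step's own barriers, 96.7 kcal/mol at B3LYP/def2-SVP and 97.0 kcal/mol at B3LYP-D3(BJ)/def2-SVP, differ by 0.3 kcal/mol; adding the median gives 96.8 kcal/mol and leaves 0.2 kcal/mol: within the allowance. This step is itself among the 87 steps counted.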